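A: The problem as it is set: take the rearrangement `C[C@@:2]1([O:3][C:7](C)=O)C[C@@H:8]1N>>C[C:2](C[C@H:8](N)[C:7](C)=O)=[O:3]`. How high is the barrier, and what is the reaction energy? The convention is this: unless something else is named, an energy here is an electronic energy at B3LYP-D3/TZVP in the gas phase, and a barrier is counted from the reactant as the data set optimised it on its own. The energies are the RGD1 data set's own, at B3LYP-D3/TZVP; the set assigned the saddle point to this reaction with a trained classifier and reports no path followed from it at a DFT level; bond orders and charges are ours, at B3LYP-D3(BJ)/def2-SVP on the data set's geometries. The data set lists this step in the opposite direction: the side told here as the reactant is the one that it lists as the product, and the barrier told here is counted from the data set's own energies of the saddle point and of that side.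

B: Begin with the drawing. What is bonded to what in the reactant?

A: The reactant is `C[C:7](=O)[O:3][C@:2]1(C)C[C@@H:8]1N`. It holds a three-membered carbon ring. C2 is a ring carbon that bears a methyl group and the oxygen O3. O3 carries the acetyl carbon C7. C8 is the neighbouring ring carbon, and it bears the amino group.

B: And the product?

A: The product is `C[C:2](=[O:3])C[C@H:8](N)[C:7](C)=O`, an open chain with two ketone groups. The ring bond C8-C2 breaks. The ester bond C7-O3 breaks. A new bond C8-C7 forms. C2-O3 rises to a double bond. The acetyl group sits on oxygen in the reactant and on carbon in the product.

B: Then the reacting atoms are C2, O3, C7 and C8. What kind of transition state does that give?

A: A ring of four atoms, closed by the four changing bonds.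

B: What would one say from the structures alone, with no number at hand?

A: A forecaster reasoned that opening the small ring and gaining a carbonyl group should push the rearrangement forward. It reasoned that the amino nitrogen would feed C8 as the ring bond gives way, and that the lone pair on O3 would build up the ketone. The forecaster argued that such a shift is not friendly to orbital symmetry, so a real barrier should remain. It thought that the ring and the nitrogen should bring that barrier down. On geometry, the forecaster expected the ring bond to be well stretched. It expected the acetyl carbon to bridge between O3 and C8 at long range, and it expected the new contact to be the longer of the two carbon-carbon distances.

B: Geometry, then. How do the distances stand at the saddle point?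

A: The calculation gives lengths of 2.11 Å for C8-C2 and 1.60 Å for C7-O3 and 2.19 Å for C8-C7 at the transition state. On the ring bond: the forecast of 2.05 Å for C8-C2 is 0.06 Å shorter than the calculated value and counts as a hit. On the new bond: the forecast of 2.25 Å for C8-C7 is 0.06 Å longer than the calculated value and counts as a hit.

B: Distances are one measure. What do the bond orders say?

A: A word on terms: by bond order is meant the Wiberg bond order in the IAO basis, by charge the IAO charge, at B3LYP-D3(BJ)/def2-SVP on the data set's geometries. The calculation gives a C8-C2 bond order of 0.28 at the transition state and a C8-C7 bond order of 0.35. For the two bonds at oxygen it gives a C7-O3 bond order of 0.62 and a C2-O3 bond order of 1.23.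

B: How do the two breaking bonds compare there?

A: On those two: the bond order of C7-O3 at the transition state, 0.62, is larger than that of C8-C2, 0.28.

B: And as shares of each bond's change?

A: On the two breaking bonds: C8-C2 has made 70% of its change in bond order at the transition state, and C7-O3 has made 43% of its change in bond order. On the forming bond: C8-C7 has made 37% of its change in bond order. Over all three: the three forming and breaking bonds have made 50% of their change in bond order on average, and the saddle point is central.

B: Is charge set apart within the four-membered ring?

A: The calculation finds C8 with a charge of -0.11 e at the transition state and C7 with a charge of 0.42 e. At the other two corners it finds O3 with a charge of -0.39 e and C2 with a charge of 0.34 e.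

B: Now the question itself. How high is the climb?

A: The calculation gives a 60.0 kcal/mol barrier in electronic energy at B3LYP-D3/TZVP in the gas phase (above the reactant as the data set optimised it on its own). On the barrier: the blind forecast of 32.0 kcal/mol for the barrier in electronic energy at B3LYP-D3/TZVP in the gas phase (above the reactant as the data set optimised it on its own) lies 28.0 kcal/mol under the calculated value.

B: And the balance between the two sides?

A: The calculation gives a -15.3 kcal/mol reaction energy in electronic energy at B3LYP-D3/TZVP in the gas phase (between the molecules of the two sides, each as the data set optimised it on its own).

B: What does the way back cost?

A: For the back reaction the calculation gives a reverse barrier in electronic energy at B3LYP-D3/TZVP in the gas phase (above the product as the data set optimised it on its own) that comes to 75.3 kcal/mol.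

Answer: a barrier of 60.0 kcal/mol in electronic energy at B3LYP-D3/TZVP in the gas phase (above the reactant as the data set optimised it on its own); a reaction energy of -15.3 kcal/mol in electronic energy at B3LYP-D3/TZVP in the gas phase (between the molecules of the two sides, each as the data set optimised it on its own).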